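`C=C[C:2]#[N+:6][O-:7].CC/[CH:5]=[CH:8]/[N+](=O)[O-]>>C=C[C:2]1=[N:6][O:7][C@@H:8]([N+](=O)[O-])[C@@H:5]1CC`

`C=C[C:2]#[N+:6][O-:7].O=[N+]([O-])/[CH:8]=[CH:5]/C1CC1>>C=C[C:2]1=[N:6][O:7][C@H:8]([N+](=O)[O-])[C@H:5]1C1CC1`

Read from left to right, both reactions drawn here are of one class: each is a 1,3-dipolar cycloaddition of a nitrile oxide to an alkene.

Same in both: the nitrile oxide, with a vinyl group on its carbon C2, a formal plus charge on N6 and a formal minus charge on O7. Same again: the alkene core, a trans double bond between C5 and C8, with a nitro group on C8. Bond changes, for both reactions at once: two bonds form, C2-C5 and O7-C8, and no bond breaks as drawn. C5-C8 drops to a single bond. C2-N6 is drawn triple in the nitrile oxide and double in the product.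

The one thing that differs is the group on C5. The ethyl member has an ethyl group there; the cyclopropyl member has a cyclopropyl ring, attached through one ring carbon. So the changed group sits directly on a reacting atom, one end of the new C2-C5 bond, and next to C8.

Each product is a five-membered ring running C2, N6, O7, C8, C5 and back to C2. The vinyl group stays on C2, the nitro group on C8, and the ethyl group or intact cyclopropyl ring on C5. C5 and C8 are stereocentres in both products.

The geometries come from B3LYP-D3(BJ)/def2-SVP for both kinds of energy, the harmonic frequencies from the same level; either member's barrier starts from the separated molecules; the barriers are given at B3LYP-D3(BJ)/def2-SVP, in the gas phase, all of them; a gap is called only where it is larger than 1.0 kcal/mol; zero-point-corrected means that the zero-point energy of the harmonic vibrations is added to the electronic energy.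

In electronic energy, the ethyl member has a barrier of 9.5 kcal/mol and the cyclopropyl member one of 11.2 kcal/mol, a gap of 1.7 kcal/mol with the ethyl member as the lower.

For the ethyl member the barrier in the zero-point-corrected energy is 10.4 kcal/mol, for the cyclopropyl member it is 12.1 kcal/mol; the gap is 1.7 kcal/mol, and the lower barrier is the ethyl member's.

The barriers move by +0.9 kcal/mol for the ethyl member and by +0.9 kcal/mol for the cyclopropyl member between electronic energy and the zero-point-corrected energy: taken as the cyclopropyl member's barrier less the ethyl member's, the gap is +1.7 kcal/mol before the change and after, the same to the tenth.

With 781 pairs of 884 reactions of this class counted, by size, the median move is 0.8 kcal/mol for a barrier and 0.2 kcal/mol for a gap, and eight gaps of ten move by 0.4 kcal/mol or less; among the 445 pairs with a called gap in electronic energy the order is the same in the zero-point-corrected energy for 422, the other way round for none and too close to call for 23; this pair is among those counted.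

If a further pair of this class is in question, carry the gap over from electronic energy to the zero-point-corrected energy unchanged and allow 0.4 kcal/mol, which covers eight cases of ten; a barrier by itself moves by 0.8 kcal/mol in the median, at least twice as far as a gap (0.2 kcal/mol); none of these numbers says how accurate the harmonic treatment is.

The gap of this pair moves by 0.0 kcal/mol, which lies within the 0.4 kcal/mol that covers eight cases of ten; the order of the two holds, with the ethyl member the lower in electronic energy as in the zero-point-corrected energy.

How often such an estimate holds was counted on some computed cases of the class; for further cases it may hold less often.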